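Which bonds have to be made and broken in `C[C:2]1=[CH:8]C[CH:4]=[CH:9]1.O=C[CH:3]=[CH2:5]>>C[C:2]1=[CH:9][C@H:4]2C[C@@H:8]1[CH2:5][C@H:3]2C=O`, and how high is the barrier of this step?

The step drawn here, read from left to right, is a Diels-Alder reaction.

Two bonds form, C8-C5 and C4-C3. C8-C2, C9-C4 and C5-C3 each drop to a single bond, and C2-C9 rises to a double bond. No pair of atoms loses its bond altogether. The diene is a cyclopentadiene ring: C8 and C4 are its two end carbons, each bearing one hydrogen and joined to each other through the ring's methylene carbon. C2 and C9 are its inner carbons; C2 carries the methyl group and C9 one hydrogen. The other molecule is acrolein: C5 is its methylene end, and C3 bears one hydrogen and the formyl group. At the saddle point the reacting atoms form a ring of six atoms, and the shape is endo, with the formyl group s-cis to the C5-C3 double bond. The product is bicyclic: a new six-membered ring runs through C8, C5, C3, C4, C9 and C2, that methylene carbon bridges it, and C3, C4 and C8 are stereocentres.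

The two barriers are taken from the separated molecules; one level serves throughout, B3LYP-D3(BJ)/def2-SVP in the gas phase, for geometries and harmonic frequencies too; in this class two molecules meet at the saddle point. A barrier with zero-point energy is the electronic barrier plus the change in the energy that vibrations retain at absolute zero. This step's barrier: 4.1 kcal/mol in electronic energy, 6.3 kcal/mol with zero-point energy; the correction is +2.2 kcal/mol. 3,922 of this class's steps give a median correction of +1.7 kcal/mol; their middle four fifths span +1.3 kcal/mol to +2.1 kcal/mol; the step told here lies over that range. An estimate for a further step of the class: its electronic barrier and 1.7 kcal/mol on top, give or take 0.4 kcal/mol; at least four counted steps in five bear that out. On this step the rule predicts 5.8 kcal/mol, the calculation finds 6.3 kcal/mol, 0.5 kcal/mol away, outside the margin.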